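How high is the barrier of this step, and what should I allow for on the next one of its kind?

Start with the groups at the reacting atoms, as drawn in `C[N-:2][N+:9]#[C:4]c1ccc(F)cc1.CCO[C:5]#[CH:7]>>CCO[c:5]1[n:2](C)[n:9][c:4](-c2ccc(F)cc2)[cH:7]1`. As drawn, from left to right, this step is a 1,3-dipolar cycloaddition of a nitrile imine to an alkyne.

The nitrile imine, `C[N-:2][N+:9]#[C:4]c1ccc(F)cc1`, has a chain of three atoms: N2, N9 and C4. N2 carries a methyl group and the formal negative charge. N9, its neighbour, carries the formal positive charge and is triple-bonded to C4, and C4 bears a para-fluorophenyl group. The alkyne, `CCO[C:5]#[CH:7]`, is terminal: C5 bears an ethoxy group through its oxygen, C7 bears one hydrogen, and a triple bond joins the two carbons.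

Two bonds form. C4-C7 joins the carbon with the aryl group to the carbon with the hydrogen, and N2-C5 joins the nitrogen with the methyl group to the carbon with the ethoxy group. C4-N9 and C7-C5, each drawn triple in its reactant, are drawn as ring bonds in the product, `CCO[c:5]1[n:2](C)[n:9][c:4](-c2ccc(F)cc2)[cH:7]1`. The new ring has five members, three carbons and two nitrogens, and the formal charges on N2 and N9 are gone. C5 now has N2 and C7 as ring neighbours beside its ethoxy group, and C4 has N9 and C7 as ring neighbours beside its aryl group.

Counted from the separated molecules: electronic energies, gas phase, geometries from B3LYP-D3(BJ)/def2-SVP throughout.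

The barrier of this step: 3.8 kcal/mol at B3LYP-D3(BJ)/def2-SVP; 6.9 kcal/mol at B3LYP-D3(BJ)/def2-TZVP; the move, +3.1 kcal/mol.

In its class, 112 steps computed alike, the same change comes to +2.5 kcal/mol in the median and to between +2.0 kcal/mol and +3.6 kcal/mol in eight of ten: this step lies inside that span.

An estimate for a next step of the class computed alike: its barrier at B3LYP-D3(BJ)/def2-SVP and the class's median on top, 1.1 kcal/mol either way, for the barrier at B3LYP-D3(BJ)/def2-TZVP; eight of ten or more of the counted steps bear that out.

This step's own barriers, 3.8 kcal/mol at B3LYP-D3(BJ)/def2-SVP and 6.9 kcal/mol at B3LYP-D3(BJ)/def2-TZVP, differ by 3.1 kcal/mol; the sum with the median, 6.3 kcal/mol, is 0.6 kcal/mol off, within the allowance.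

This step does not belong to the 112 steps counted.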